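The starting molecule is `C=[CH:4][CH2:1][NH:3][CH:6]1OC1N`. Its nitrogen N3 carries one hydrogen and joins two carbon atoms: the methylene carbon C1 of an allyl group and the ring carbon C6. C1 is bonded to the vinylic carbon C4, which is the inner end of the terminal double bond. C6 belongs to a three-membered ring with an oxygen atom and a second carbon, and that second carbon bears an amino group. C6 also carries the hydrogen H6.

Which bonds have to change to reach the products? The products are `N[C@H]1O[C-:6]1[NH+:3]=[CH2:1]` and `C=[CH2:4]`. Ethene holds C4 and H6: C4-H6 forms while C6-H6 breaks. The methylene carbon stays with the nitrogen atom, and C1-C4 breaks. As drawn, C1-N3 rises to a double bond. In the drawn product N3 has a formal positive charge and C6 a formal negative charge, and the three-membered ring is still closed.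

The whole change is written `C=[CH:4][CH2:1][NH:3][CH:6]1OC1N>>N[C@H]1O[C-:6]1[NH+:3]=[CH2:1].C=[CH2:4]`.

At which level were the structures found, and from where is the climb counted? For everything below, what follows is electronic energy at B3LYP-D3(BJ)/def2-SVP in the gas phase wherever nothing else is named, with each barrier counted from the minimum at the reactant end of the path. The saddle point and the minima on both sides of it were optimised there, and every other level is a single point on those geometries.

How high is the barrier at the geometry's own level, and what do the other three levels give for the same saddle point? In the calculation, on the geometries optimised at B3LYP-D3(BJ)/def2-SVP, the saddle point's and those of the minima on both sides, the barrier in electronic energy above the minimum at the reactant end of the path in the gas phase comes to 72.1 kcal/mol at B3LYP-D3(BJ)/def2-SVP, 72.4 kcal/mol at B3LYP/def2-SVP, 82.3 kcal/mol at M06-2X/def2-TZVP and 83.8 kcal/mol at ωB97M-V/def2-TZVP.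

What lies at the far end of the path? The geometry's own level yields a reaction energy of 58.2 kcal/mol in electronic energy between the minima at the two ends of the path at B3LYP-D3(BJ)/def2-SVP in the gas phase. The second level in the series leads to a reaction energy of 57.7 kcal/mol in electronic energy between the minima at the two ends of the path at B3LYP/def2-SVP//B3LYP-D3(BJ)/def2-SVP in the gas phase. The third level in the series has a reaction energy of 65.4 kcal/mol in electronic energy between the minima at the two ends of the path at M06-2X/def2-TZVP//B3LYP-D3(BJ)/def2-SVP in the gas phase. The fourth comes out with a reaction energy of 66.4 kcal/mol in electronic energy between the minima at the two ends of the path at ωB97M-V/def2-TZVP//B3LYP-D3(BJ)/def2-SVP in the gas phase.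

How does each barrier stand against that of the geometry's own level? The levels are taken in the same order as above. To begin, set against B3LYP-D3(BJ)/def2-SVP, B3LYP/def2-SVP//B3LYP-D3(BJ)/def2-SVP moves the barrier, counted from the minimum at the reactant end of the path, by 0.3 kcal/mol, which counts as about the same, both in electronic energy in the gas phase. Next, set against B3LYP-D3(BJ)/def2-SVP, M06-2X/def2-TZVP//B3LYP-D3(BJ)/def2-SVP raises the barrier, counted from the minimum at the reactant end of the path, by 10.2 kcal/mol, both in electronic energy in the gas phase. Finally, set against B3LYP-D3(BJ)/def2-SVP, ωB97M-V/def2-TZVP//B3LYP-D3(BJ)/def2-SVP raises the barrier, counted from the minimum at the reactant end of the path, by 11.7 kcal/mol, both in electronic energy in the gas phase.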